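In `C/[N:5]=[C:4](\c1ccc(Br)cc1)[O:2][C:9](C)=O>>C[N:5]([C:4](c1ccc(Br)cc1)=[O:2])[C:9](C)=O`, the bond to be made is N5-C9 and the bond to be broken is O2-C9. As drawn, from left to right, this step is a Mumm rearrangement. The reactant `C/[N:5]=[C:4](/[O:2][C:9](C)=O)c1ccc(Br)cc1` holds its four reacting atoms in one chain as drawn: N5 is doubly bonded to C4, C4 is singly bonded to O2, and O2 is singly bonded to C9. N5 bears a methyl group and has no other substituent. C4 bears a para-bromophenyl group, with the bromine opposite the point of attachment on a six-membered carbon ring. O2 has no other substituent and links C4 to C9. C9 is the carbonyl carbon of an acetyl group, with a doubly bonded oxygen and a methyl group of its own; that oxygen carries no label, and its bond to C9 is drawn the same way on both sides. In the reactant the acetyl group is attached through O2, and C9 is the atom that changes partners: it leaves O2 and attaches to N5, two atoms separated by C4. The methyl group on N5 and the para-bromophenyl group on C4 keep their attachments, and no carbon-carbon bond is made or lost. Two further bonds change in order. C4-O2 rises to a double bond. C4-N5 drops to a single bond. The product `C[C:9](=O)[N:5](C)[C:4](=[O:2])c1ccc(Br)cc1` is an imide: through the new bond N5-C9, N5 now bears three carbon neighbours, the methyl carbon, C4 and C9, each by a single bond, and C4 now bears O2 as a carbonyl oxygen. On geometries from B3LYP-D3(BJ)/def2-SVP throughout: electronic energies in the gas phase, with barriers from the reactant at its lowest located minimum. The barrier of this step: 21.9 kcal/mol at M06-2X/def2-TZVP; 19.9 kcal/mol at ωB97M-V/def2-TZVP; the move, -2.0 kcal/mol. Over 39 steps of the class, computed alike, that change has a median of -2.5 kcal/mol; its middle eight tenths run from -2.9 kcal/mol to -2.1 kcal/mol: this step lies over the upper end of that span. In eight of ten or more of these steps the class's median, added to the barrier at M06-2X/def2-TZVP, gave the barrier at ωB97M-V/def2-TZVP to within 0.4 kcal/mol: on a next step of the class computed alike allow for that much. Tried on this step: 19.4 kcal/mol expected, 19.9 kcal/mol found at ωB97M-V/def2-TZVP: off by 0.5 kcal/mol, outside the allowance.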